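Two bonds have to be made in `N#CC[N:3]=[N+:5]=[N-:8].Br[C:6]#[CH:7]>>N#CC[n:3]1[n:5][n:8][cH:7][c:6]1Br`, N3-C6 and N8-C7, and none has to be broken. As drawn, from left to right, this step is a 1,3-dipolar cycloaddition of an azide to an alkyne. What does each molecule bring? The azide is a chain of three nitrogens, N3, N5 and N8, drawn with N3-N5 and N5-N8 as double bonds, a positive charge on N5 and a negative one on N8. At N3 you find a methylene carrying a cyano group. And the alkyne? Its C6-C7 is a triple bond, with bromine on C6 and hydrogen on C7. Now look at the product: the new ring is a triazole, which N3-C6 and N8-C7 close, with the bromine on the carbon next to the substituted nitrogen. The two barriers are taken from the separated molecules; one level serves throughout, B3LYP-D3(BJ)/def2-SVP in the gas phase, for geometries and harmonic frequencies too; in this class two molecules meet at the saddle point. A barrier with zero-point energy is the electronic barrier plus the change in the energy that vibrations retain at absolute zero. This step's barrier: 13.1 kcal/mol in electronic energy, 13.6 kcal/mol with zero-point energy; the correction is +0.5 kcal/mol. Over 177 counted steps of the class: a median correction of +0.7 kcal/mol, +0.5 kcal/mol to +0.9 kcal/mol for four in five; this step's correction lies at the lower end of that range. For a further step of the class: its electronic barrier plus 0.7 kcal/mol, margin 0.2 kcal/mol: enough in at least four of five counted steps. On this step the rule predicts 13.8 kcal/mol, the calculation finds 13.6 kcal/mol, 0.2 kcal/mol away, inside the margin.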